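Student: Which bonds have to be made and broken in `C/[C:3](=[CH:4]/N)[NH:5][C:9](=O)O>>[H]/[N:5]=[C:3](\C)[CH:4](N)[C:9](=O)O`: is it C4-C9 that forms and N5-C9 that breaks?

Tutor: Yes, those are the two. Sorted by what happens to the bonds, this step stands with steps that start from one molecule, from two public data sets, recomputed at one level, in which likewise a carbon-carbon bond forms, a carbon-nitrogen bond breaks, a carbon-nitrogen single bond becomes a double bond and a carbon-carbon double bond becomes a single bond. The sorting looks at the changing bonds and at which of them share an atom, at nothing beyond in the molecule; the members hold up to 10 non-hydrogen atoms.

Start with the reactant, an open chain. Its double bond is C3-C4. C3 bears a methyl group and N5, while C4 bears an amino group and one hydrogen. N5 carries one hydrogen and links C3 to C9. The group on N5 is a carbamic acid: C9 holds a carbonyl oxygen and a hydroxyl group. C9 has no carbon neighbour in the reactant, and C4 stands two bonds from N5, through C3.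

C4-C9 forms between the alkene carbon that bears the amino group and the carbon of the acid group. N5-C9 breaks. N5-C3 rises to a double bond, and C3-C4 drops to a single bond. At the saddle point, C3, C4, C9 and N5 form a ring of four atoms.

In the product, C4 is a saturated carbon bearing the amino group, one hydrogen and the carboxyl group of C9, and C3 and N5 form an imine.

The two barriers are taken from the minimum at the reactant end of the path; one level serves throughout, B3LYP-D3(BJ)/def2-SVP in the gas phase, for geometries and harmonic frequencies too; in this class one molecule passes through the saddle point. No vibration is ever at rest; what all of them keep at absolute zero is the zero-point energy, and its change enters the barrier. This step has an electronic barrier of 67.8 kcal/mol; with zero-point energy it stands at 65.5 kcal/mol: a correction of -2.3 kcal/mol. -2.3 kcal/mol is the median correction over 194 of the class's steps, and -3.1 kcal/mol to -1.6 kcal/mol holds four in five of them; the step told here lies inside that range. A margin of 0.8 kcal/mol around the electronic barrier less 2.3 kcal/mol took in at least four in five of these steps: keep it for a further step. 67.8 kcal/mol less 2.3 kcal/mol leaves 65.5 kcal/mol; computed: 65.5 kcal/mol; the gap, 0.0 kcal/mol, lies inside the margin.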